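`COc1ccccc1[N:3]=[N+:8]=[N-:5].C[C:2]#[C:7]Br>>COc1ccccc1-[n:3]1[n:8][n:5][c:2](C)[c:7]1Br`

`CC(C)(C)[N:3]=[N+:8]=[N-:5].C[C:2]#[C:7]Br>>CC(C)(C)[n:3]1[n:8][n:5][c:2](C)[c:7]1Br`

One class holds both reactions shown: taken from left to right as drawn, either one is a 1,3-dipolar cycloaddition of an azide to an alkyne.

Same in both: the alkyne partner, with bromine on C7 and a methyl group on C2, and an azide chain running N3, N8, N5. Left-hand side of the 2-methoxyphenyl member: its aryl azide plus that alkyne, two separate molecules. Left-hand side of the tert-butyl member: tert-butyl azide plus the same alkyne, again two molecules. Right-hand side of each: one molecule. New there, for both members: N3-C7 forms and N5-C2 forms, two new bonds, and they close a five-membered ring of N3, N8, N5, C2 and C7. Gone, for both members: the triple bond between C2 and C7, two atoms that stay neighbours in the ring, and the formal plus on N8 and formal minus on N5, as the ring is drawn with no charges.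

The one group that differs is the substituent on N3, and it gives each member its name. N3 is an atom whose bonds change, and the group sits directly on it on each side: on the azide at left, on the ring at right. In the 2-methoxyphenyl member a benzene ring carbon is bound to N3, and the methoxy group stands on the neighbouring ring carbon. In the tert-butyl member N3 is bound to a carbon carrying three methyl groups.

Lower means more negative or less positive, and a lower member is named only where the two differ by more than 1.0 kcal/mol; reactants and products keep the structures optimised at B3LYP-D3(BJ)/def2-SVP, where their harmonic frequencies are computed as well; right-hand side less left-hand side, taken between the separate, relaxed molecules of the two sides: that is either member's reaction energy; neither the level nor the medium changes: each number is a reaction energy at B3LYP-D3(BJ)/def2-SVP in the gas phase; the conditions behind a free energy are an ideal gas at 1 atm for each molecule, and 298.15 K; two molecules end as one in both reactions: translation and rotation are given up for vibration, a loss of entropy that the free energy counts and the electronic energy does not.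

For the reaction energy in electronic energy the calculation returns -71.3 kcal/mol for the 2-methoxyphenyl member and -73.3 kcal/mol for the tert-butyl member: a difference of 2.0 kcal/mol, and the tert-butyl member lies lower.

The 2-methoxyphenyl member has a reaction energy of -55.1 kcal/mol in free energy, the tert-butyl member one of -55.9 kcal/mol; the two differ by 0.8 kcal/mol: too close to call.

On paper, the tert-butyl member's reaction forwards and the 2-methoxyphenyl member's backwards add up to an exchange, whose energy is the tert-butyl member's reaction energy less the 2-methoxyphenyl member's.

The step from electronic energy to free energy changes the reaction energy of the 2-methoxyphenyl member by +16.2 kcal/mol and that of the tert-butyl member by +17.4 kcal/mol: the difference goes from -2.0 kcal/mol to -0.8 kcal/mol, a change of 1.2 kcal/mol.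

In this class, where 420 pairs of 327 reactions are counted, a pair's difference changes by a median of 0.4 kcal/mol, against 18.2 kcal/mol for a reaction energy alone, both as sizes; in eight pairs out of ten the change is 0.8 kcal/mol or less; for the 264 pairs that can be ranked in electronic energy, the ranking in free energy is the same in 225, reversed in none and too close to call in 39; this pair is part of that count.

On a further pair from this class, the difference in electronic energy is kept as the estimate in free energy, with 0.8 kcal/mol either way covering eight cases out of ten; the ranking is kept in 225 of 264 ranked pairs; single reaction energies are shifted at least twice as much, 18.2 kcal/mol against 0.4 kcal/mol in the median; whether the harmonic treatment is right in itself, these counts do not say.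

For this pair the rule is off by 1.2 kcal/mol, a miss outside the 0.8 kcal/mol that covers eight pairs in ten; the ranking that can be given in electronic energy, with the tert-butyl member lower, is too close to call in free energy.

How often such an estimate holds was counted on some computed cases of the class; for further cases it may hold less often.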